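The reactant `O=[C:7]1[CH:5]=[C:9](C(F)(F)F)[C@@H:8]1c1ccncc1` is a four-membered ring of carbon atoms. C7 carries the carbonyl oxygen. Its ring neighbours are C5, which bears one hydrogen, and C8, which bears one hydrogen and a pyridyl group joined at the carbon opposite the pyridine nitrogen. C9 completes the ring: it is double-bonded to C5, singly bonded to C8, and carries the trifluoromethyl group. The saturated carbon C8 therefore stands next to both the carbonyl carbon and the carbon with the trifluoromethyl group.

The product side shows which bonds change. C7-C8 breaks, and the ring opens to a chain of C7, C5, C9 and C8. C7-C5 rises to a double bond, which gives the ketene. C9-C8 rises to a double bond, and C5-C9 drops to a single bond. The two paths share these bonds and differ in the geometry of the new alkene. They are the Z-alkene path, ending in `O=[C:7]=[CH:5]/[C:9](=[CH:8]/c1ccncc1)C(F)(F)F`, and the E-alkene path, ending in `O=[C:7]=[CH:5]/[C:9](=[CH:8]\c1ccncc1)C(F)(F)F`. In the Z-alkene the pyridyl group stands on the same side of the double bond as the trifluoromethyl group; in the E-alkene it stands on the same side as C5.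

The forecaster reasoned that the ring would open in a conrotatory sense, with the pyridyl group swinging either outward or inward. An outward swing should lead to the Z-alkene, and an inward swing should lead to the E-alkene. The forecaster thought that the pyridyl group would act as a weak pi donor through its ring face. Inward rotation should push that face close to the emerging ketene carbon and the breaking bond, and it should bring the filled ring orbitals into repulsive overlap with the developing orbital there. The forecaster argued that outward rotation would avoid both problems. The forecaster expected that the outward path to the Z-alkene would have the lower barrier by a clear margin.

The level is ωB97M-V/def2-TZVP//B3LYP-D3(BJ)/def2-SVP in the gas phase and the energies are given in electronic energy, unless something else is named; a barrier is counted from the reactant at its lowest located minimum. On the order of the two barriers, the blind forecast that the Z-alkene path would have the lower barrier holds: the barrier in electronic energy above the reactant at its lowest located minimum at ωB97M-V/def2-TZVP//B3LYP-D3(BJ)/def2-SVP in the gas phase on the Z-alkene path, 24.5 kcal/mol, is lower than that on the E-alkene path, 27.7 kcal/mol. The blind forecast of 4.0 kcal/mol for the gap by which the Z-alkene path would lie below the other, both barriers taken in electronic energy above the reactant at its lowest located minimum at ωB97M-V/def2-TZVP//B3LYP-D3(BJ)/def2-SVP in the gas phase, came out 0.8 kcal/mol too large, which counts as a hit. In the calculation, the barrier in electronic energy above the reactant at its lowest located minimum at ωB97M-V/def2-TZVP//B3LYP-D3(BJ)/def2-SVP in the gas phase of the E-alkene path lies 3.2 kcal/mol above that of the Z-alkene path. Between the two, the Z-alkene path is favoured over the E-alkene path, of the paths computed.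

Each path runs through one transition state, the saddle point between the four-membered ring and the open chain. Progress along each path comes next, and for it bond orders are Wiberg bond orders in the IAO basis and charges are IAO charges, at B3LYP-D3(BJ)/def2-SVP. The transition state is central in both paths. The two paths are about the same in the share of its change in bond order that C7-C8 has made and the charge on C8, all at the transition state. At the carbonyl carbon, the charge on C7 at the Z-alkene transition state, 0.40 e, is more negative than that at the E-alkene transition state, 0.43 e.

Turning to the products, the reaction energy in electronic energy between the separate, relaxed molecules of the two sides at ωB97M-V/def2-TZVP//B3LYP-D3(BJ)/def2-SVP in the gas phase on the Z-alkene path, -1.8 kcal/mol, is higher than that on the E-alkene path, -5.5 kcal/mol. The energies from the geometry optimisation give a second comparison, in which the barrier in electronic energy above the reactant at its lowest located minimum at B3LYP-D3(BJ)/def2-SVP in the gas phase on the Z-alkene path, 19.7 kcal/mol, is lower than that on the E-alkene path, 24.2 kcal/mol.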